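At the reactant end of the path, before any bond has started to change, I have two ketenes in front of me, each with its own set of bonds. The whole change, with the reacting atoms numbered, is `CC=[C:2]=[O:3].C[C:5](Cl)=[C:7]=O>>C/C=[C:2]1\[O:3][C:7](=O)[C@@:5]1(C)Cl`. As drawn, from left to right, this step is a [2+2] cycloaddition of two ketenes to a 4-alkylidene beta-lactone (the diketene type).

One ketene is `CC=[C:2]=[O:3]`. Its chain runs from a methyl group to a carbon with one hydrogen, then to C2, then to O3, with a double bond on each side of C2. C2 itself carries no hydrogen and no substituent; the methyl group stands on the next carbon along. The other ketene is `C[C:5](Cl)=[C:7]=O`. Here C5 is the outer carbon and bears both a methyl group and a chlorine, with no hydrogen. C7 is the central carbon, double-bonded to C5 and to its own oxygen. That oxygen has no label and remains a carbonyl oxygen from one end of the drawing to the other.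

Which atoms get connected? C5-C2 forms, joining the chlorine-bearing carbon of one ketene to the central carbon of the other. C7-O3 forms, joining the central carbon of the chlorinated ketene to the oxygen of the other one. Those are the two new bonds. C5-C7 drops to a single bond. C2-O3 drops to a single bond. The carbon-carbon double bond on the far side of C2, toward the methyl-bearing carbon, stays double as drawn.

The product `C/C=[C:2]1\[O:3][C:7](=O)[C@@:5]1(C)Cl` holds a four-membered ring. Round that ring the atoms run C2, O3, C7, C5 and back to C2, with O3 as the ring oxygen and C7 as the ring carbonyl carbon. C2 now carries an ethylidene group outside the ring. C5 holds four different groups, namely its methyl, its chlorine, C7 and C2, and it is drawn as a stereocentre with one configuration. The chlorine and the methyl group stay on C5, and every hydrogen stays on the carbon that brought it.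

A bond's progress is the share made of its change in Wiberg bond order from end to end of the path; the energies, electronic, in the gas phase, at B3LYP-D3(BJ)/def2-SVP, count from the complex of the two partners. 20.0 kcal/mol is the barrier, -30.8 kcal/mol the reaction energy. The saddle point has C5-C2 at 1.78 Å (bond order 0.56) and C7-O3 at 2.60 Å (bond order 0.09). There the two forming bonds have come 33% of their way on the mean; in its class, 251 steps computed alike, the median is 33% and eight of ten lie between 26% and 44%: this step lies inside that span. Halved at the median of their reaction energies, -30.8 kcal/mol, these steps show a median of 28% at the saddle points of the more downhill half and of 39% in the other half: in this class the bonds have come less far at the saddle points of the more downhill steps; this step is of the more downhill half. Its class beside two others computed alike, in the order of their median reaction energies; each gives that median and the median of how far the bonds have come at the saddle points: an intramolecular Diels-Alder reaction, 166 steps: -36.3 kcal/mol, 35%; this step's class, 251 steps: -30.8 kcal/mol, 33%; a 1,5-electrocyclisation of a vinyldiazo compound to a 3H-pyrazole, 58 steps: -2.4 kcal/mol, 41%. In 97 of every 100 steps of this step's class the bond that stands in C5-C2's place is further along at the saddle point than the one in C7-O3's, in 0 the other way round; in 3 the two are level or no call can be made; in this step C5-C2 is the further along. Eight of ten or more of the steps of this step's class keep within 11 points of its median; allow for as much on a next step of the class; less far the more downhill that next step is. At the more reliable ωB97M-V/def2-TZVP the median reaction energy for the 1,5-electrocyclisation of a vinyldiazo compound to a 3H-pyrazole would be about -9 kcal/mol in place of -2.4 kcal/mol.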